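The bonds to be made and broken are read from the atom labels of the reaction as drawn: `COC(=O)[C:2]#[N+:4][N-:1]C.C[C:6]#[C:8]Br>>COC(=O)[c:2]1[n:4][n:1](C)[c:8](Br)[c:6]1C`. The step drawn here, read from left to right, is a 1,3-dipolar cycloaddition of a nitrile imine to an alkyne. Two bonds form in it, C2-C6 and N1-C8, and no bond breaks. The nitrile imine, `COC(=O)[C:2]#[N+:4][N-:1]C`, offers an open chain of three reacting atoms: C2, N4 and N1. Its end atom C2 carries a methyl ester group and is linked to N4 by a drawn triple bond. The central atom N4 carries the formal positive charge and has no substituent. At the other end of the chain stands N1, which carries the formal negative charge and a methyl group, and which is linked to N4 by a single bond. The alkyne, `C[C:6]#[C:8]Br`, brings two reacting atoms, C6 and C8, linked by a drawn triple bond. C6 carries a methyl group and C8 carries a bromine atom. The new bonds join the ends of the chain to the ends of the alkyne in one orientation: C2, with its ester group, is joined to C6, with its methyl group, and N1, with its methyl group, is joined to C8, with its bromine atom. At the saddle point the five reacting atoms form a ring. What is new in the product, `COC(=O)[c:2]1[n:4][n:1](C)[c:8](Br)[c:6]1C`, is a five-membered ring of three carbon and two nitrogen atoms, closed by C2-C6 and N1-C8, where the drawn triple bonds C2-N4 and C6-C8 have become ring bonds and no atom carries a formal charge. Both barriers count from the separated molecules, at B3LYP-D3(BJ)/def2-SVP, with geometries and harmonic frequencies of that level, as ideal gases at 298.15 K and 1 atm each; in this class two molecules meet at the saddle point. From electronic to Gibbs free energy a barrier adds three changes: zero-point energy, thermal enthalpy, and entropy times minus the temperature. In electronic energy 5.9 kcal/mol, in free energy 18.8 kcal/mol: this reaction's correction comes to +12.9 kcal/mol. The entropy term alone comes to +12.5 kcal/mol: at the saddle point two molecules move as one unit, and free motion has turned into vibration. Over 108 counted reactions of the class: a median of +12.3 kcal/mol, +11.3 kcal/mol to +13.9 kcal/mol for four in five; here it lies inside that range. Among these reactions a correction of +12.3 kcal/mol brought the electronic barrier to the one in free energy, within a margin of 1.6 kcal/mol, in at least four cases in five. Here: 18.2 kcal/mol by the sum, 18.8 kcal/mol by the calculation: 0.6 kcal/mol apart, inside the margin.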